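Two molecules meet in `COC(=O)C[C:4]#[N+:1][S-:2].CS/[CH:8]=[CH:6]/C>>COC(=O)C[C:4]1=[N:1][S:2][C@@H:6](C)[C@@H:8]1SC`, and the groups on their reacting atoms can be read directly from the drawing. On the left, C4 carries a methylene group, and that methylene links it to the methyl ester group, which is drawn unchanged on both sides of the arrow. C4 is drawn with a triple bond to N1, which has a formal positive charge, and N1 is bonded to S2, the terminal atom, which has a formal negative charge. In the second partner, C8 and C6 share the double bond. C8 bears one hydrogen and a sulfur atom with a methyl group on it; C6 bears one hydrogen and a methyl group. These two substituents are drawn trans across the double bond.

As drawn, from left to right, this step is a 1,3-dipolar cycloaddition of a nitrile sulfide to an alkene.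

On the right of the arrow, C4-C8 is a new bond and S2-C6 is a new bond. C4-N1 is drawn there as a double bond, and C8-C6 drops to a single bond. N1 and S2 carry no formal charge on that side. In the new ring, S2 is bonded to C6, which keeps its methyl group, and C4 is bonded to C8, which keeps its sulfur substituent. The drawn product holds a five-membered ring, with the methyl ester group on a side chain.

In the account that comes now, what follows is electronic energy at B3LYP-D3(BJ)/def2-SVP in the gas phase wherever nothing else is named, with each barrier counted from the complex of the two partners. For the bonds, the charges are IAO charges and the bond orders are of Wiberg's kind, in the IAO basis.

How far apart do C4 and C8, and S2 and C6, stand on the way up? 26% into the stretch of the path in which the bonds change, the electronic energy at B3LYP-D3(BJ)/def2-SVP in the gas phase stands at 14.8 kcal/mol above the complex of the two partners; C4-C8 is 2.31 Å long (bond order 0.21), S2-C6 is 2.82 Å long (0.19).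

Where does the transition state lie? The transition state lies at 32% of the stretch of the path in which the bonds change.

How far have the bond changes come there? Judged by how far the bond changes have come, the transition state is early. C4-C8 and S2-C6 are about equally far along at the transition state.

How high does the transition state stand? The saddle point carries a barrier in electronic energy above the complex of the two partners at B3LYP-D3(BJ)/def2-SVP in the gas phase that comes to 15.3 kcal/mol. Beside it stands a barrier in electronic energy above the complex of the two partners at ωB97M-V/def2-TZVP//B3LYP-D3(BJ)/def2-SVP in the gas phase that comes to 18.5 kcal/mol.

The path runs in one stage.

Beyond the transition state the atoms to watch are again C4, C8, S2 and C6: 49% into the stretch of the path in which the bonds change, the electronic energy at B3LYP-D3(BJ)/def2-SVP in the gas phase stands at 10.6 kcal/mol above the complex of the two partners; C4-C8 is 1.97 Å long (bond order 0.57), S2-C6 is 2.65 Å long (0.48).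

At 49% of that stretch the path is not yet at its end: the energy there lies 46.7 kcal/mol above the minimum at the product end of the path. The calculation gives a reaction energy of -36.1 kcal/mol in electronic energy between the minima at the two ends of the path at B3LYP-D3(BJ)/def2-SVP in the gas phase. On the same geometries the more reliable ωB97M-V/def2-TZVP gives this step a reaction energy of -44.2 kcal/mol.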